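What sits at the reacting atoms? On the left stand `CC[Se:7]C` and `Clc1ccc([C:8](=[O:1])[O:4][OH:2])cc1`. Se7 of the selenide carries an ethyl group and a methyl group. In the peracid, C8 is attached to a six-membered benzene ring with a chlorine para to it. C8 bears O1 as a doubly bonded oxygen and O4 as a singly bonded one. O4 is joined to O2, and O2 carries H2.

What stands on the right? The two products are `CC[Se@@:7](C)=[O:2]` and `Clc1ccc([C:8]([OH:1])=[O:4])cc1`.

As drawn, from left to right, this step is an oxidation of a selenide to the selenoxide by a peracid.

Which bonds are new and which are gone? O2 passes from O4 to Se7: O2-O4 breaks and Se7-O2 forms. H2 passes from O2 to O1: O2-H2 breaks and H2-O1 forms.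

What becomes of the oxygens on C8? C8-O1 drops to a single bond, and O4-C8 rises to a double bond. O1, now carrying the former H2, is the hydroxyl oxygen of the carboxylic acid, and O4 is its carbonyl oxygen. Of the three oxygens of the peracid, the acid holds O1 and O4.

What does selenium carry on the product side? Se7 bears the ethyl group, the methyl group and O2, which is drawn doubly bonded to it and has no other partner. The selenoxide is drawn with a defined configuration at Se7. All four species are drawn without formal charges.

The energies are electronic, in the gas phase; the geometries come from B3LYP-D3(BJ)/def2-SVP and stay the same at both levels; a reaction energy is the difference between the separate, relaxed molecules of the two sides.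

This step's reaction energy reads -26.1 kcal/mol at B3LYP-D3(BJ)/def2-SVP and -33.3 kcal/mol at B3LYP-D3(BJ)/def2-TZVP: the reaction energy shifts by -7.2 kcal/mol.

Within the class, over 36 counted steps, the same change of level shifts the reaction energy by -7.0 kcal/mol in the median, by -7.6 kcal/mol to -5.9 kcal/mol in eight of ten; among those counted, this step lies inside that span.

As to a further step of the class, the reaction energy at B3LYP-D3(BJ)/def2-TZVP is estimated as the one at B3LYP-D3(BJ)/def2-SVP less 7.0 kcal/mol; 1.1 kcal/mol is the margin, as far as that span reaches from the median; the margin is on the shift between the two levels alone, not on how accurate either level is.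

This step by the rule: -26.1 kcal/mol less 7.0 kcal/mol comes to -33.1 kcal/mol, against -33.3 kcal/mol at B3LYP-D3(BJ)/def2-TZVP, a gap of 0.2 kcal/mol, inside the margin.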